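The forecaster could see the structures and the list of bonds that change, and it could see no number from the calculation: no energy, no length, no bond order. The reaction as drawn is `[H]/N=[CH:2]/C/[C:5](N)=[N:6]/N>>[H]/N=[C:2]1/C[C@H:5](N)[N:6]1N`. Read from the left, the chain runs from C2, which carries H2 and a doubly bonded nitrogen, across a methylene group to C5. C5 carries an amino group and is doubly bonded to N6, and N6 carries an amino group of its own. On the right, C2-N6 is a new bond and closes a four-membered ring of C2, the methylene carbon, C5 and N6. H2 has moved: C2-H2 breaks, C5-H2 forms, and C5-N6 drops to a single bond. The nitrogen on C2 stays doubly bonded to it.

From these drawings alone, what should such a step cost? The forecaster reasoned that building a four-membered ring would be expensive. It argued that conjugation would be lost as well. A hydrogen handed between two carbons without a bond between them would need a strongly bent arrangement, and that should add to the bill. The forecaster judged that the product would be less conjugated and the step uphill. The forecaster concluded that the transition state should therefore resemble the product. C2-N6 would be short by then, and H2 would already stand near C5. It expected a late transition state and put a figure on the barrier and on each of these two bonds.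

That is a chain of inferences, and each link needs a number. What has to be known first is the height of the climb. What follows is electronic energy at M06-2X/def2-TZVP on geometries from B3LYP-D3(BJ)/def2-SVP in the gas phase wherever nothing else is named, with each barrier counted from the minimum at the reactant end of the path. The barrier in electronic energy above the minimum at the reactant end of the path in the gas phase, always with the saddle point and the minima on both sides as optimised at B3LYP-D3(BJ)/def2-SVP, comes to 88.4 kcal/mol at B3LYP-D3(BJ)/def2-SVP, 91.2 kcal/mol at ωB97M-V/def2-TZVP and 93.5 kcal/mol at M06-2X/def2-TZVP. The blind forecast of 58.0 kcal/mol for the barrier in electronic energy above the minimum at the reactant end of the path at M06-2X/def2-TZVP//B3LYP-D3(BJ)/def2-SVP in the gas phase lies 35.5 kcal/mol under the calculated value.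

What about the product end? The step has an 11.3 kcal/mol reaction energy in electronic energy between the minima at the two ends of the path at M06-2X/def2-TZVP//B3LYP-D3(BJ)/def2-SVP in the gas phase.

A barrier leaves open where the atoms stand at its top. Where, then, is H2? The starting geometry has C2-H2 measuring 1.10 Å at the reactant end of the path, and the saddle point has C2-H2 measuring 1.69 Å at the transition state. How close has it come to C5? The saddle point has C5-H2 measuring 2.04 Å. The forecast of 1.35 Å for C5-H2 is 0.69 Å shorter than the calculated value. The product end supplies the yardstick, with C5-H2 measuring 1.11 Å at the product end of the path.

And the ring bond? The saddle point has C2-N6 measuring 1.53 Å at the transition state. The forecast of 1.85 Å for C2-N6 is 0.32 Å longer than the calculated value. Here the yardstick comes as C2-N6 measuring 1.39 Å at the product end of the path.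

A common scale for all these bonds is still missing. Charges are IAO charges and bond orders are Wiberg bond orders in the IAO basis, at B3LYP-D3(BJ)/def2-SVP. What charge does H2 carry on its way? The starting geometry carries 0.11 e on H2 at the reactant end of the path, and the saddle point carries -0.34 e on H2 at the transition state.

How much of each bond is present at the saddle point? The bond order of C5-H2 at the transition state, 0.15, is smaller than that of C2-N6, 0.82. Next to these stand C2-H2 with a bond order of 0.34 at the transition state and C5-N6 with a bond order of 1.20. What do those values come to as progress? C5-H2 has covered 16% of the way to its product bond order, and C2-N6 has covered 74% of the way to its product bond order. C2-H2 has covered 64% of the way to its product bond order.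

Does the path stop anywhere on its way? The path runs in one stage. Along the path C2-N6 changes before C5-H2, and along the path C2-H2 lags behind C2-N6.

One question is left, the placing of the saddle point as a whole. The three forming and breaking bonds have made 51% of their change in bond order on average at the transition state. The blind forecast that the transition state would be late does not hold: this is a central transition state.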